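`C[C:8]#[N+:5][S-:9].[CH2:4]=[O:6]`

What does a methyl group on C8, in place of hydrogen, do to this ring closure? Notes to self, structures before anything else. The methyl member is `C[C:8]#[N+:5][S-:9].[CH2:4]=[O:6]>>C[C:8]1=[N:5][S:9][CH2:4][O:6]1` and the hydrogen member is `[CH:8]#[N+:5][S-:9].[CH2:4]=[O:6]>>[CH:8]1=[N:5][S:9][CH2:4][O:6]1`. Both use the same partner, formaldehyde, `[CH2:4]=[O:6]`. The other reactant, `C[C:8]#[N+:5][S-:9]` in the methyl member and `[CH:8]#[N+:5][S-:9]` in the hydrogen member, is a chain of C8, N5 and S9, drawn with a triple bond C8-N5, a formal plus on N5 and a formal minus on S9. Reading across the arrow, two bonds form: C8-O6 and S9-C4. C8-N5 is drawn triple on the left and double on the right, O6-C4 double on the left and single on the right. The product `CC1=NSCO1` has a five-membered ring.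

The varied group sits directly on C8, an atom that gains a bond in this step. S9, the other chain atom that gains one, lies at the opposite end, with N5 between it and C8.

Open points, then. Does the barrier change at all, and by how much? Does C8-O6, the bond at the substituted atom, look different at the transition state? What about S9-C4, at the other end? How evenly do the two new bonds form, and where does each step end?

Unless something else is named, an energy here is an electronic energy at ωB97M-V/def2-TZVP on geometries from B3LYP-D3(BJ)/def2-SVP in the gas phase and a barrier is counted from the separated molecules. In the calculation, going from the hydrogen member to the methyl member lowers the barrier in electronic energy above the separated molecules at ωB97M-V/def2-TZVP//B3LYP-D3(BJ)/def2-SVP in the gas phase by 3.0 kcal/mol, from 3.5 kcal/mol to 0.5 kcal/mol. A second pair of barriers stands beside these: the barrier in electronic energy above the separated molecules at B3LYP-D3(BJ)/def2-SVP in the gas phase for the methyl member, -1.1 kcal/mol, is lower than that for the hydrogen member, 1.5 kcal/mol.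

Now the transition states, one member beside the other. The bond orders are of Wiberg's kind, in the IAO basis, at B3LYP-D3(BJ)/def2-SVP. The transition state is early in both members. The bond to check now is C8-O6, on the atom that carries the group. The methyl member's saddle point has lengths of 2.00 Å for C8-O6 and 2.51 Å for S9-C4 at the transition state of the methyl member, and the hydrogen member's has lengths of 1.98 Å for C8-O6 and 2.59 Å for S9-C4 at the transition state of the hydrogen member. The two members are about the same in the C8-O6 distance and the mean share of their change in bond order that the two forming bonds have made, all at the transition state.

Then S9-C4, at the other end of the chain: S9-C4 at the transition state of the methyl member, 2.51 Å, is shorter than that bond at the transition state of the hydrogen member, 2.59 Å. The evenness of the two new bonds comes next: the synchronicity at the transition state of the hydrogen member, 0.88, is larger than that at the transition state of the methyl member, 0.80. As for where each step ends, the reaction energy in electronic energy between the separate, relaxed molecules of the two sides at ωB97M-V/def2-TZVP//B3LYP-D3(BJ)/def2-SVP in the gas phase for the methyl member, -44.7 kcal/mol, is higher than that for the hydrogen member, -46.2 kcal/mol.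

Does the S9-C4 distance go along with the barrier here?

In this pair the lower barrier in electronic energy above the separated molecules at ωB97M-V/def2-TZVP//B3LYP-D3(BJ)/def2-SVP in the gas phase goes with the shorter S9-C4 distance at the transition state.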